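What is the barrier of this reaction, and what margin belongs to a further reaction of its class?

The ring of atoms in which the bonds change is, at the saddle point of `C[N-:4][N+:3]#[C:8]c1ccc(F)cc1.Cl[C:9]#[CH:2]>>C[n:4]1[n:3][c:8](-c2ccc(F)cc2)[cH:2][c:9]1Cl`, a ring of five: N4, N3, C8, C2 and C9. As drawn, from left to right, this step is a 1,3-dipolar cycloaddition of a nitrile imine to an alkyne.

The nitrile imine `C[N-:4][N+:3]#[C:8]c1ccc(F)cc1` supplies three of these atoms, N4, N3 and C8, in an open chain. N4 carries a methyl group and the formal negative charge, and N3 carries the formal positive charge. N4 and N3 are joined by a single bond as drawn, and N3 and C8 by a triple bond. C8 carries a phenyl ring with a fluorine atom para to C8. The alkyne `[CH:2]#[C:9]Cl` supplies the other two atoms, C2 and C9, joined by a triple bond; C2 carries a hydrogen atom and C9 a chlorine atom.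

Two bonds form in this step, and each joins one molecule to the other. C8-C2 forms between the aryl-bearing carbon of the nitrile imine and the hydrogen-bearing carbon of the alkyne. N4-C9 forms between the methyl-bearing nitrogen and the chlorine-bearing carbon. Of the drawn bonds, none breaks. C8-N3 and C2-C9, each triple as drawn on the left, are ring bonds on the right. The bonds of the fluorophenyl ring stand on no list of change.

In the product `C[n:4]1[n:3][c:8](-c2ccc(F)cc2)[cH:2][c:9]1Cl`, a five-membered ring with two adjacent nitrogen atoms is new, and the drawing has no formal charges. N4 now bears the methyl group and C9, C9 bears the chlorine atom, C8 bears the fluorophenyl ring and C2, and N3 bears no substituent.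

B3LYP-D3(BJ)/def2-SVP for energies, geometries and harmonic frequencies alike, ideal gases at 298.15 K and 1 atm each; in this class two molecules meet at the saddle point, and barriers count from the separated molecules.

From electronic to Gibbs free energy a barrier adds three changes: zero-point energy, thermal enthalpy, and entropy times minus the temperature.

This reaction's barrier: 3.6 kcal/mol in electronic energy, 15.1 kcal/mol in free energy; the correction is +11.5 kcal/mol.

Two molecules become one unit at the saddle point, so free motion turns into vibration: the entropy term alone comes to +11.4 kcal/mol.

Four in five of 108 counted reactions of the class show a correction from +11.3 kcal/mol to +13.9 kcal/mol, median +12.3 kcal/mol; here it lies inside that range.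

A margin of 1.6 kcal/mol around the electronic barrier plus 12.3 kcal/mol took in at least four in five of these reactions: keep it for a further reaction.

For this reaction the sum is 15.9 kcal/mol, the computed barrier 15.1 kcal/mol: a gap of 0.8 kcal/mol, inside the margin.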